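`Cc1ccc(C(=O)[N:5]=[S@@:2](C)[CH2:6][CH3:9])cc1`

In this reaction H9-N5 forms, H9-C9 breaks and C6-S2 breaks, as drawn: `Cc1ccc(C(=O)[N:5]=[S@@:2](C)[CH2:6][CH3:9])cc1>>[CH2:9]=[CH2:6].Cc1ccc(C(=O)[NH:5][S:2]C)cc1`. The step drawn here, read from left to right, is a syn elimination of a sulfilimine over five centres, the nitrogen taking the beta hydrogen, giving an alkene and a sulfenamide.

The left side is a single molecule. Its sulfur, S2, is a drawn stereocentre and carries three partners: a methyl group, an ethyl group attached through C6, and the nitrogen N5, joined to sulfur by a double bond in the drawing. N5 carries one further group, a benzoyl group whose benzene ring has a methyl group para to the carbonyl. C6 is a methylene carbon between S2 and C9. C9 is the methyl end of the ethyl group, and H9 is one of its three hydrogens.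

The right side holds two molecules. One is ethene, built from C6 and C9 with their hydrogens, and C9-C6 rises to a double bond. The other is the sulfenamide, with a nitrogen that holds H9, S2 and the carbonyl carbon. The sulfur-nitrogen link is drawn single here, and S2 holds two partners, the methyl group and N5, with no stereocentre drawn.

The geometries come from B3LYP-D3(BJ)/def2-SVP and stay the same at both levels; the energies are electronic, in the gas phase; reaction energies are differences between the separate, relaxed molecules of the two sides. This step's reaction energy is -4.3 kcal/mol at B3LYP/def2-SVP and 1.4 kcal/mol at B3LYP-D3(BJ)/def2-SVP, a shift of +5.7 kcal/mol; so the reaction energy changes sign with the level. Within the class, over 39 counted steps, the median shift is +6.6 kcal/mol and eight of ten fall between +5.8 kcal/mol and +9.8 kcal/mol; this step is among those counted and lies under that span. For a further step in this class, its reaction energy at B3LYP/def2-SVP plus 6.6 kcal/mol stands for the one at B3LYP-D3(BJ)/def2-SVP, give or take 3.2 kcal/mol, as far as that span reaches from the median; the margin tells how well the one level can stand in for the other in this class, not how accurate either is. This step by the rule: -4.3 kcal/mol plus 6.6 kcal/mol comes to 2.3 kcal/mol, against 1.4 kcal/mol at B3LYP-D3(BJ)/def2-SVP, 0.9 kcal/mol away, inside the margin; a step beyond the span's end nearer the median can still lie inside the margin, which is the span's longer side.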